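Student: If I quote a barrier for this ring closure, how much does the number depend on the level at which it is evaluated?

Tutor: Let us start with the molecule itself, `CC(=O)[C:5](=[CH2:4])/[C:2](C)=[N:9]/O`. C5 is the central carbon: it bears an acetyl group, it is doubly bonded to the terminal methylene carbon C4, and it is singly bonded to C2. C2 carries a methyl group and is doubly bonded to N9, and N9 carries a hydroxyl group. The four atoms C4, C5, C2 and N9 thus make a chain with a double bond at each end and a single bond in the middle.

Now look at the product, `CC(=O)[C:5]1=[C:2](C)[N:9](O)[CH2:4]1`. N9 is joined to C4, so a ring has closed. In the same step C4-N9 forms, C4-C5 drops to a single bond, C5-C2 rises to a double bond, and N9-C2 drops to a single bond. The acetyl group on C5, the methyl group on C2 and the hydroxyl group on N9 all stay where they were. At the saddle point the reacting atoms form a ring of four atoms.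

What do we want to know? How high is the climb to that saddle point, where does the product lie against the reactant, and how do both numbers move when the level is changed? A word on conventions comes before any number: unless something else is named, an energy here is an electronic energy at B3LYP-D3(BJ)/def2-SVP in the gas phase, and a barrier is counted from the minimum at the reactant end of the path. The saddle point and the minima on both sides were optimised at B3LYP-D3(BJ)/def2-SVP, and every other level is a single point on those geometries.

For the geometry's own level the calculation gives a barrier of 33.0 kcal/mol in electronic energy above the minimum at the reactant end of the path at B3LYP-D3(BJ)/def2-SVP in the gas phase. For the other side of the path it gives a reaction energy in electronic energy between the minima at the two ends of the path at B3LYP-D3(BJ)/def2-SVP in the gas phase that comes to 12.4 kcal/mol.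

Now we change the level. The calculation gives a barrier of 32.2 kcal/mol in electronic energy above the minimum at the reactant end of the path at B3LYP/def2-SVP//B3LYP-D3(BJ)/def2-SVP in the gas phase. As for the shift, going from B3LYP-D3(BJ)/def2-SVP to B3LYP/def2-SVP//B3LYP-D3(BJ)/def2-SVP, in electronic energy in the gas phase, moves the barrier, counted from the minimum at the reactant end of the path, by 0.8 kcal/mol, which counts as about the same. Alongside it comes a reaction energy in electronic energy between the minima at the two ends of the path at B3LYP/def2-SVP//B3LYP-D3(BJ)/def2-SVP in the gas phase that comes to 11.0 kcal/mol.

Two levels remain. With the one taken up now, the calculation gives a barrier of 36.0 kcal/mol in electronic energy above the minimum at the reactant end of the path at M06-2X/def2-TZVP//B3LYP-D3(BJ)/def2-SVP in the gas phase. Set against the geometry's own level, going from B3LYP-D3(BJ)/def2-SVP to M06-2X/def2-TZVP//B3LYP-D3(BJ)/def2-SVP, in electronic energy in the gas phase, raises the barrier, counted from the minimum at the reactant end of the path, by 3.1 kcal/mol. The calculation also gives a reaction energy in electronic energy between the minima at the two ends of the path at M06-2X/def2-TZVP//B3LYP-D3(BJ)/def2-SVP in the gas phase that comes to 12.3 kcal/mol.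

For the remaining level the calculation gives a barrier of 35.0 kcal/mol in electronic energy above the minimum at the reactant end of the path at ωB97M-V/def2-TZVP//B3LYP-D3(BJ)/def2-SVP in the gas phase. It also gives a reaction energy in electronic energy between the minima at the two ends of the path at ωB97M-V/def2-TZVP//B3LYP-D3(BJ)/def2-SVP in the gas phase that comes to 12.2 kcal/mol. As for its shift, going from B3LYP-D3(BJ)/def2-SVP to ωB97M-V/def2-TZVP//B3LYP-D3(BJ)/def2-SVP, in electronic energy in the gas phase, raises the barrier, counted from the minimum at the reactant end of the path, by 2.1 kcal/mol.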